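Which groups sit on or next to the reacting atoms in `C[C:1]1=[CH:7][CH2:4][CH:2]=[C:11](c2ccco2)[CH2:8]1>>C[c:1]1[cH:7][cH:4][cH:2][c:11](-c2ccco2)[cH:8]1.[H][H]`?

The step drawn here, read from left to right, is a loss of dihydrogen from a cyclohexa-1,4-diene to an arene.

The reactant `C[C:1]1=[CH:7][CH2:4][CH:2]=[C:11](c2ccco2)[CH2:8]1` has a six-membered ring of carbon atoms, and its two methylene carbons, C4 and C8, are the reacting atoms. C8 stands between C1, which bears a methyl group, and C11, which bears a furyl group joined through the furan carbon next to the oxygen. C4 stands between C7 and C2, each of which bears one hydrogen and no substituent. The two double bonds of the ring are C7-C1 and C11-C2.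

Which bonds change at the reacting atoms? H4 is taken from C4 and H8 from C8: H4-C4 and C8-H8 break, and H4-H8 forms between the two hydrogens.

What is new in the products? The ring of `C[c:1]1[cH:7][cH:4][cH:2][c:11](-c2ccco2)[cH:8]1` is a benzene ring, in which C4 and C8 each bear one hydrogen. Beside it stands a molecule of dihydrogen, `[H][H]`.

Electronic energies in the gas phase, barriers from the reactant at its lowest located minimum; both levels on geometries from B3LYP-D3(BJ)/def2-SVP. This step's barrier is 50.3 kcal/mol at B3LYP/def2-SVP and 48.1 kcal/mol at B3LYP-D3(BJ)/def2-SVP: it moves by -2.2 kcal/mol. Eight of ten of the 100 steps of its class computed alike show a move between -2.5 kcal/mol and -1.9 kcal/mol, with a median of -2.3 kcal/mol: this step lies inside that span. The barrier at B3LYP-D3(BJ)/def2-SVP of a next step computed alike is estimated by its barrier at B3LYP/def2-SVP with the class's median added, give or take 0.4 kcal/mol: of the steps counted, eight of ten or more bear that out. Left as it stands, this step's 50.3 kcal/mol at B3LYP/def2-SVP lies 2.2 kcal/mol from its barrier at B3LYP-D3(BJ)/def2-SVP; with the median added the sum reads 48.0 kcal/mol and misses by 0.1 kcal/mol: within the allowance. This step is one of the 100 steps counted.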